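Bonds to make and break in `C/[N+:5]([CH2-:8])=[CH:4]/c1ccc([N+](=O)[O-])cc1.C[C:3]#[C:6]Br>>C[N:5]1[CH2:8][C:3](C)=[C:6](Br)[C@@H:4]1c1ccc([N+](=O)[O-])cc1`: C4-C6 forms, joining the aryl-bearing carbon to the bromine-bearing alkyne carbon, and C8-C3 forms, joining the methylene end to the methyl-bearing alkyne carbon; no bond is drawn as breaking. The left-hand molecule is a neutral three-atom chain of C8, N5 and C4 with separated formal charges, plus on N5 and minus on C8. C8 is a bare methylene end with two hydrogens. N5 bears a methyl group and is double-bonded to C4. C4 holds one hydrogen and a para-nitrophenyl group. The other molecule is a small alkyne with no hydrogen on either triple-bonded carbon: C3 carries a methyl group and C6 carries the bromine. As the new bonds form, C6-C3 drops from a triple to a double bond, and the double bond between N5 and C4 becomes a single one. The product has one new five-membered ring, made of four carbons and one nitrogen. Neither formal charge remains in it. C3 now bears its methyl group and C8, C6 bears its bromine and C4, and C4 is a stereocentre carrying hydrogen, the aryl group, N5 and C6. For this reaction's class there is a card (the numbers of one class's reactions, counted together), made from 33 reactions that we computed ourselves; as drawn, each is a 1,3-dipolar cycloaddition of an azomethine ylide to an alkyne; they all pair an azomethine ylide with ethyne or a disubstituted alkyne; for each the path counted is the one that takes the dipole in the form with the group on its substituted carbon end trans to its N-methyl group. Electronic energies throughout, at ωB97M-V/def2-TZVP//B3LYP-D3(BJ)/def2-SVP in the gas phase; barriers are measured from the separated molecules. The card's barriers: median 1.2 kcal/mol; eight in ten from -4.0 kcal/mol to 3.3 kcal/mol; where a barrier bears a minus sign the saddle point lies below the separated molecules. Tried on its own members, each left out in turn, the median of the others misses the calculated barrier by 2.0 kcal/mol on the mean; 58% of these estimates lie within two kcal/mol. Without this reaction in the count the card's median, its estimate, is 1.1 kcal/mol. This reaction's own calculation finds a barrier of 3.2 kcal/mol. Among the card's barriers this one lies at the upper edge of the span that holds eight of ten, within 0.1 kcal/mol of that end. Estimate and calculation lie 2.1 kcal/mol apart, the estimate too low; on the mean the card errs by 2.0 kcal/mol, so this miss is about as large. Of the two forming bonds the card counts, in each reaction, the shorter and the longer; at the saddle point, the shorter forming bond (C8-C3 here) spans 2.28 Å to 2.46 Å over the card's middle eight tenths, is estimated at 2.37 Å and calculated at 2.44 Å; the longer forming bond (C4-C6 here) spans 2.49 Å to 2.73 Å over the card's middle eight tenths, is estimated at 2.56 Å and calculated at 2.56 Å.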